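`O=[CH:7][C:9](O)(N[CH:3]=[O:8])[OH:4]`

Start with C3-C7, O8-H4, C9-C7 and O4-H4, the bonds you have to make and break in `O=[CH:7][C:9](O)(N[CH:3]=[O:8])[OH:4]>>O=[CH:7][CH:3](N[C:9](O)=[O:4])[OH:8]`. In this step, as in every member of its class, a carbon-carbon bond forms, a hydrogen-oxygen bond forms, a carbon-carbon bond breaks, a hydrogen-oxygen bond breaks, a carbon-oxygen single bond becomes a double bond and a carbon-oxygen double bond becomes a single bond; the members are steps that start from one molecule, all from two public data sets and recomputed here. The class takes in which changing bonds share an atom and leaves out all else in a structure; in size the members go up to 10 non-hydrogen atoms.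

Which of them form? C3-C7 and O8-H4 form, while C9-C7 and O4-H4 break. Now look at the reactant, `[O:8]=[CH:3]N[C:9](O)([OH:4])[CH:7]=O`. What sits on C9? You find four groups there: the hydroxyl oxygen O4 with its H4, a second hydroxyl group, the formyl carbon C7 and a nitrogen. That nitrogen bears one hydrogen and is bonded to C3, a carbon with one hydrogen of its own and a double bond to O8: this is the formamide unit of the molecule. And what happens to H4? It passes from O4 to O8. C3-O8 drops to a single bond, and C9-O4 rises to a double bond. At the saddle point the reacting atoms form a ring of six atoms: C3, O8, H4, O4, C9 and C7. What is new in the product, `O=[CH:7][CH:3]([OH:8])N[C:9](=[O:4])O`? C3 now bears the formyl carbon C7 and the hydroxyl group O8-H4, and C9 is now the carbon of a carbamic acid, with its double bond to O4.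

Geometries from B3LYP-D3(BJ)/def2-SVP; on them electronic energies in the gas phase, barriers from the minimum at the reactant end of the path. From B3LYP-D3(BJ)/def2-SVP to ωB97M-V/def2-TZVP this step's barrier goes from 69.1 kcal/mol to 70.9 kcal/mol: by +1.8 kcal/mol. The class's own record, 178 steps computed alike: a median move of +4.3 kcal/mol, eight of ten from +1.9 kcal/mol to +7.0 kcal/mol: this step lies under the lower end of that span. The rule to carry over to a next step of this class computed alike: barrier at B3LYP-D3(BJ)/def2-SVP plus the class's median gives the barrier at ωB97M-V/def2-TZVP, within 2.7 kcal/mol for eight of ten or more of the steps counted. Left as it stands, this step's 69.1 kcal/mol at B3LYP-D3(BJ)/def2-SVP lies 1.8 kcal/mol from its barrier at ωB97M-V/def2-TZVP; once the median is added the distance is 2.5 kcal/mol (the sum: 73.4 kcal/mol): within the allowance; on this step the median added makes the miss larger, not smaller; that allowance is the span's longer side from the median: a step can lie beyond the end nearer the median and within the allowance. This step is itself among the 178 steps counted.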